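Notes to self on the boat path of this allyl aryl ether. The whole step is `FC(F)c1c[c:8]([O:5][CH2:7][CH:3]=[CH2:10])[cH:9][cH:1][cH:4]1>>FC(F)C1=C[C:8](=[O:5])[C@@H:9]([CH2:10][CH:3]=[CH2:7])[CH:1]=[CH:4]1`. Start with what the drawing shows. In `FC(F)c1c[c:8]([O:5][CH2:7][CH:3]=[CH2:10])[cH:9][cH:1][cH:4]1` the ether oxygen O5 sits on ring carbon C8 and carries the allyl chain: the methylene C7, then C3, then the terminal alkene carbon C10. C9 is the ring carbon next to C8, and it bears a hydrogen. Beyond it come C1 and C4, each also with a hydrogen. The difluoromethyl group sits on the ring carbon next to C4, away from the atoms that react.

The bookkeeping: C9-C10 forms and O5-C7 breaks. C8-O5 rises to a double bond, and so does C7-C3, while C3-C10 drops to a single bond. In `FC(F)C1=C[C:8](=[O:5])[C@@H:9]([CH2:10][CH:3]=[CH2:7])[CH:1]=[CH:4]1` C9 carries four substituents, one of them the allyl group, now attached through C10. The atoms O5, C7, C3, C10, C9 and C8 form the six-membered ring of the transition state, which has the boat shape; C1 and C4 lie outside that ring.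

Now what one would expect from the structures alone. The forecaster reasoned that the carbon-oxygen bond stretches readily and that it should lengthen while the new carbon-carbon bond is still long. It therefore expected the breaking to run before the making. The forecaster thought the product dienone would be costly to reach, and it expected the overall progress at the transition state to be central. The main cost was expected to come from giving up the delocalised ring, and the forecaster thought the new carbonyl should pay some of that back. The forecaster assumed the difluoromethyl group would matter only weakly for the barrier. The forecaster argued that the boat shape should add to the barrier relative to a chair. It also expected a single transition state with no intermediate on the way.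

Conventions before any numbers. For energies: unless something else is named, an energy here is an electronic energy at B3LYP-D3(BJ)/def2-SVP in the gas phase, and a barrier is counted from the minimum at the reactant end of the path. For bonding: by bond order is meant the Wiberg bond order in the IAO basis.

Walk the path from the reactant end, watching the two bonds that carry the rearrangement. At the start of the interesting stretch, look at where C10 stands relative to C9 and at the state of the ether bond: 1% into the stretch of the path in which the bonds change, the electronic energy at B3LYP-D3(BJ)/def2-SVP in the gas phase stands at 15.4 kcal/mol above the minimum at the reactant end of the path; C9-C10 is 2.71 Å long (bond order 0.02), O5-C7 is 1.52 Å long (0.86). Next thing to check is the far side of the top, with the same two bonds in view: 73% into that stretch the energy stands at 34.6 kcal/mol; C9-C10 is 2.03 Å long (bond order 0.59), O5-C7 is 2.39 Å long (0.10).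

Where is the top between these points? The transition state lies at 55% of the stretch of the path in which the bonds change. On that location, the blind forecast that the transition state would be central holds: judged by how far the bond changes have come, the transition state is central. Regarding the sequence of the two bonds, the forecast that O5-C7 would change before C9-C10 along the path holds: along the path O5-C7 changes before C9-C10. The forecast that the path would run in one stage holds: the path runs in one stage.

How high is the top? For the path itself the calculation gives a barrier of 37.4 kcal/mol in electronic energy above the minimum at the reactant end of the path at B3LYP-D3(BJ)/def2-SVP in the gas phase. A single-point energy on the same geometries yields a barrier of 44.3 kcal/mol in electronic energy above the minimum at the reactant end of the path at ωB97M-V/def2-TZVP//B3LYP-D3(BJ)/def2-SVP in the gas phase. As for the height, the blind forecast of 38.0 kcal/mol for the barrier in electronic energy above the minimum at the reactant end of the path at B3LYP-D3(BJ)/def2-SVP in the gas phase was 0.6 kcal/mol too high, which counts as a hit.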